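Notes to self on the methanol loss from `C[O:6][CH2:8][NH:7][CH:3](C)C`. The forecaster thought of a one-step elimination through a small ring as soon as it saw the structures. As drawn, H3 sits on C3, which also carries two methyl groups and N7. N7 is joined to the methylene carbon C8, and C8 carries the methoxy oxygen O6. The whole change is `C[O:6][CH2:8][NH:7][CH:3](C)C>>C[C-:3](C)[NH+:7]=[CH2:8].C[OH:6]`. Reading that off: the O6-H3 bond forms, the C3-H3 bond breaks, and the C8-O6 bond breaks. What leaves is methanol, `C[OH:6]`. What remains is `[CH2:8]=[NH+:7][C-:3](C)C`, drawn with a formal minus on C3 and a formal plus on N7, and with N7 doubly bonded to C8. The reacting atoms H3, C3, N7, C8 and O6 make a ring of five atoms at the transition state.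

Now the forecast, retold so I can check it later. The forecaster reasoned that a ring of five atoms is tight for moving a hydrogen across. It expected the angle at the migrating hydrogen to be bent away from a straight line. The forecaster judged that the two methyl groups on C3 would give no help to a growing negative charge there, and it mistook H3, which is α to the amine nitrogen N7, for an ordinary, unactivated aliphatic hydrogen. The forecaster argued that the lone pair on N7 should push the oxygen off C8. It still expected a product with separated charges to cost a great deal of energy when no medium surrounds it. The forecaster concluded that such a costly reaction should have a transition state that looks like the product. One would then expect both breaking bonds, the carbon-hydrogen bond and the carbon-oxygen bond, to be stretched toward their product state at the saddle point. The forecaster expected both the cramped ring and the charge separation to push the barrier up.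

Next, what the calculation gives for the geometry at the saddle point. The starting values are C3-H3 measuring 1.11 Å at the reactant end of the path and C8-O6 measuring 1.42 Å. The saddle point itself shows lengths of 1.37 Å for O6-H3 and 1.28 Å for C3-H3 and 2.60 Å for C8-O6 at the transition state. It carries a single imaginary frequency of 1109i cm-1. To see which atoms move in that mode I looked at the stretching shares: O6-H3 makes up 57% of the stretching of the three forming and breaking bonds in the imaginary mode, and C3-H3 makes up 43% of the stretching of the three forming and breaking bonds in the imaginary mode. For the third bond, C8-O6 makes up 0% of the stretching of the three forming and breaking bonds in the imaginary mode.

How far has each bond gone? A convention to fix for these notes: the charges are IAO charges and the bond orders are of Wiberg's kind, in the IAO basis, at B3LYP-D3(BJ)/def2-SVP. With that settled, C8-O6 stands at 79% of its change in bond order at the transition state, while C3-H3 stands at 39% of its change in bond order. The new bond to oxygen is the remaining one to check: O6-H3 stands at 38% of its change in bond order. As for the sequence, along the path C3-H3 lags behind C8-O6, and along the path C3-H3 and O6-H3 change together. The overall figure is worth writing down too: on average the three forming and breaking bonds stand at 52% of their change in bond order at the transition state. On the shape of the path, the path runs in one stage.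

The charges tell where the electrons sit while this happens. The calculation gives -0.41 e on O6 at the reactant end of the path and -0.62 e on O6 at the transition state. The hydrogen in flight has 0.22 e on H3, and the carbon it leaves has -0.06 e on C3.

Then the energies. Convention again, stated a single time: energies are given in electronic energy at ωB97M-V/def2-TZVP//B3LYP-D3(BJ)/def2-SVP in the gas phase, unless something else is named, and a barrier is counted from the minimum at the reactant end of the path. The calculation gives a 67.7 kcal/mol barrier in electronic energy above the minimum at the reactant end of the path at ωB97M-V/def2-TZVP//B3LYP-D3(BJ)/def2-SVP in the gas phase. For the two ends of the path it gives a reaction energy of 41.8 kcal/mol in electronic energy between the minima at the two ends of the path at ωB97M-V/def2-TZVP//B3LYP-D3(BJ)/def2-SVP in the gas phase.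

Finally the check, item by item. On the height of the climb: the blind forecast of 58.0 kcal/mol for the barrier in electronic energy above the minimum at the reactant end of the path at ωB97M-V/def2-TZVP//B3LYP-D3(BJ)/def2-SVP in the gas phase came out 9.7 kcal/mol too low. On where the saddle point lies along the path: the blind forecast that the transition state would be late does not hold: the saddle point is central. On the carbon-hydrogen distance: the blind forecast of 1.48 Å for C3-H3 at the transition state came out 0.20 Å too long. On the carbon-oxygen distance: the forecast of 2.05 Å for C8-O6 came out 0.55 Å too short.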